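Which bonds change in the step `CC(C)(C)O[C:4](=[CH2:5])[CH-:6][N+:8]#[C:3]C>>CC(C)(C)O[C:4]1=[CH:6][N:8]=[C:3](C)[CH2:5]1`, and what are the transition state and the barrier of this step in the calculation?

C3-C5 has to form, and no bond is drawn as breaking. The remaining changes are shifts among drawn bonds. C4-C5 drops to a single bond, and C6-C4 rises to a double bond. The carbon-nitrogen triple bond of the reactant becomes a double bond in the product, and C6-N8 is drawn single on both sides. The product holds a five-membered ring. As drawn, from left to right, this step is a 1,5-electrocyclisation of a C-vinyl nitrile ylide.

Now the groups on the reacting atoms. C5 is a methylene end, and C3 carries a methyl group. C4 carries the tert-butoxy group. C6 carries one hydrogen and the formal negative charge, and N8 carries the formal positive charge. The bond orders are of Wiberg's kind, in the IAO basis and the charges are IAO charges, at B3LYP-D3(BJ)/def2-SVP. Three questions remain open from the drawing. How far has C3-C5 come at the transition state? Does electron density move between the two carbons that join? How high is the barrier?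

The optimised structure of the transition state has C3-C5 measuring 2.46 Å at the transition state, against C3-C5 measuring 1.52 Å at the product end of the path. The forming bond carries a bond order of 0.29 for C3-C5 at the transition state, and C3-C5 has covered 24% of the way to its product bond order. Along the chain of atoms, the same structure has a bond order of 1.25 for C6-C4, a bond order of 1.50 for C4-C5 and a bond order of 1.41 for C6-N8. The transition state is early. In how many stages does the path run? The path has a single stage.

For the electron question, the nitrile carbon has -0.03 e on C3 at the reactant end of the path and 0.05 e on C3 at the transition state. The methylene end has -0.42 e on C5 at the reactant end of the path and -0.41 e on C5 at the transition state.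

That leaves the energy of the step. The level is PBE0-D3(BJ)/def2-TZVP//B3LYP-D3(BJ)/def2-SVP in the gas phase and the energies are given in electronic energy, unless something else is named; a barrier is counted from the minimum at the reactant end of the path. The climb to the transition state comes out as a barrier of 10.9 kcal/mol in electronic energy above the minimum at the reactant end of the path at PBE0-D3(BJ)/def2-TZVP//B3LYP-D3(BJ)/def2-SVP in the gas phase. Where does the step end? The ring closure ends with a reaction energy of -46.0 kcal/mol in electronic energy between the minima at the two ends of the path at PBE0-D3(BJ)/def2-TZVP//B3LYP-D3(BJ)/def2-SVP in the gas phase.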